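`O=[S@@:8](C1CCC1)[O:4][CH2:6][C:3]#[CH:5]`

In the reactant the sulfur S8 bears a cyclobutyl group, an oxo oxygen and the oxygen O4, and O4 links S8 to the methylene carbon C6 of a propargyl chain whose alkyne runs from C3 to the terminal carbon C5, which carries one hydrogen: `O=[S@@:8](C1CCC1)[O:4][CH2:6][C:3]#[CH:5]>>O=[S@:8](C1CCC1)([CH:5]=[C:3]=[CH2:6])=[O:4]`. The step drawn here, read from left to right, is a [2,3] rearrangement of a propargyl sulfinate to an allenyl sulfone. Across the step C5-S8 forms, joining the sulfur to the alkyne terminus, and C6-O4 breaks, detaching the chain from O4. O4-S8 rises to a double bond, and S8 goes from three substituents to four: in the product it bears the cyclobutyl group, two oxo oxygens and C5. In the chain, the triple bond C5-C3 becomes a double bond, and C3-C6 rises to a double bond. C3 is then the central carbon of the allene, with C5 at one end holding the sulfonyl group and one hydrogen, and C6 at the other end as a methylene. At the saddle point the reacting atoms S8, O4, C6, C3 and C5 form a ring of five atoms. The structures are the gas-phase ones throughout, and a solvent model is laid on them in single-point calculations; the zero of every barrier is the reactant at its lowest located minimum; the barriers told here are electronic energies, all at B3LYP-D3(BJ)/def2-SVP. In the gas phase this step's barrier is 33.8 kcal/mol; in a conductor-like polarizable continuum model of toluene it is 32.2 kcal/mol, and the shift is -1.6 kcal/mol. In the class as counted, 79 steps, eight of ten shifts lie from -1.6 kcal/mol to -0.7 kcal/mol, around a median of -1.0 kcal/mol; this step, itself counted, lies at the lower edge of that span. Where a further step of this class comes in, the class's rule gives that step's barrier in the conductor-like model of toluene as the one in the gas phase less 1.0 kcal/mol; the margin that goes with the estimate is 0.6 kcal/mol, the farthest that the span runs from its median; the margin is on the shift alone, not on how true the continuum model is; with 0.6 kcal/mol of margin on 1.0 kcal/mol, eight cases of ten share the sign of the shift, while its size runs from -1.6 kcal/mol to -0.7 kcal/mol. Taking this step as the case, 33.8 kcal/mol less 1.0 kcal/mol is 32.8 kcal/mol; computed in the conductor-like model of toluene, the barrier is 32.2 kcal/mol, a distance of 0.6 kcal/mol, inside the margin; with nothing taken off the gap would be 1.6 kcal/mol.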